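`C/[N+:4]([O-:9])=[CH:1]/C1CC1.C/[CH:6]=[CH:3]\C(F)(F)F`

I start with the atoms that react. In one molecule N4 carries a methyl group and the formal positive charge, O9 carries the formal negative charge, and C1 carries a cyclopropyl group and one hydrogen. In the other molecule a double bond joins C6, which carries a methyl group, to C3, which carries a trifluoromethyl group. I write the step out: `C/[N+:4]([O-:9])=[CH:1]/C1CC1.C/[CH:6]=[CH:3]\C(F)(F)F>>C[N:4]1[O:9][C@@H:6](C)[C@@H:3](C(F)(F)F)[C@@H:1]1C1CC1`. Reading across the arrow, C1-C3 forms. O9-C6 forms. C1-N4 drops to a single bond. C3-C6 drops to a single bond. The product holds a new five-membered ring, with the cyclopropyl group as a substituent on it. As drawn, from left to right, this step is a 1,3-dipolar cycloaddition of a nitrone to an alkene. The transition state has the endo shape, with the methyl group on the alkene as the reference group.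

So I have one saddle point, and I want its barrier. How high is it? From where do I count it? What happens to the number when I change the level, and what happens when I change the medium?

I fix the convention now: unless something else is named, an energy here is an electronic energy at ωB97M-V/def2-TZVP on geometries from B3LYP-D3(BJ)/def2-SVP in the gas phase and a barrier is counted from the separated molecules. The calculation gives this step a barrier of 10.0 kcal/mol above the separated molecules, in electronic energy at ωB97M-V/def2-TZVP//B3LYP-D3(BJ)/def2-SVP in the gas phase.

Now the zero. The two molecules can also settle into a complex at the reactant end of the path. That minimum is a starting point of its own. The same saddle point carries a barrier of 17.9 kcal/mol above the complex of the two partners, in electronic energy at ωB97M-V/def2-TZVP//B3LYP-D3(BJ)/def2-SVP in the gas phase. How far apart do the two zeros lie at the level of the geometries? Counted from the complex of the two partners the barrier in electronic energy at B3LYP-D3(BJ)/def2-SVP in the gas phase is 11.3 kcal/mol higher than counted from the separated molecules. One caution: in a basis of this size each partner borrows the other's basis functions once the two are close, which lowers the complex and the transition state by a few kcal/mol against the separated molecules (basis-set superposition).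

Next I keep the geometries and change the level. On the geometries optimised at B3LYP-D3(BJ)/def2-SVP, the saddle point's and those of the minima on both sides, the barrier in electronic energy above the separated molecules in the gas phase comes to 3.8 kcal/mol at B3LYP-D3(BJ)/def2-SVP, 4.0 kcal/mol at B3LYP-D3(BJ)/6-31G(d), 11.5 kcal/mol at M06-2X/def2-TZVP, 5.6 kcal/mol at ωB97X-D/def2-SVP and 10.0 kcal/mol at ωB97M-V/def2-TZVP. Now I hold each level against the one that made the geometries. Set against B3LYP-D3(BJ)/def2-SVP, B3LYP-D3(BJ)/6-31G(d)//B3LYP-D3(BJ)/def2-SVP moves the barrier, counted from the separated molecules, by 0.2 kcal/mol: the two values count as about the same; both barriers are in electronic energy in the gas phase. Next, set against B3LYP-D3(BJ)/def2-SVP, ωB97X-D/def2-SVP//B3LYP-D3(BJ)/def2-SVP raises the barrier, counted from the separated molecules, by 1.8 kcal/mol; both barriers are in electronic energy in the gas phase. Then, set against B3LYP-D3(BJ)/def2-SVP, M06-2X/def2-TZVP//B3LYP-D3(BJ)/def2-SVP raises the barrier, counted from the separated molecules, by 7.7 kcal/mol; both barriers are in electronic energy in the gas phase.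

The medium comes at the end of this round. I take two continuum models of one solvent. At B3LYP-D3(BJ)/def2-SVP, in electronic energy, a conductor-like polarizable continuum model of toluene in place of the gas phase raises the barrier, counted from the separated molecules, by 2.4 kcal/mol. Then, at B3LYP-D3(BJ)/def2-SVP, in electronic energy, the SMD (solvation model based on density) continuum model of toluene in place of the gas phase raises the barrier, counted from the separated molecules, by 2.8 kcal/mol. I repeat this with two continuum models of a second solvent. At B3LYP-D3(BJ)/def2-SVP, in electronic energy, a conductor-like polarizable continuum model of acetonitrile in place of the gas phase raises the barrier, counted from the separated molecules, by 4.6 kcal/mol. Then, at B3LYP-D3(BJ)/def2-SVP, in electronic energy, the SMD (solvation model based on density) continuum model of acetonitrile in place of the gas phase raises the barrier, counted from the separated molecules, by 4.1 kcal/mol.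

Where does the step lead? The step has a reaction energy that comes to -24.8 kcal/mol between the minima at the two ends of the path, in electronic energy at ωB97M-V/def2-TZVP//B3LYP-D3(BJ)/def2-SVP in the gas phase. It also has a reaction energy that comes to -18.7 kcal/mol between the minima at the two ends of the path, in electronic energy at B3LYP-D3(BJ)/def2-SVP in the gas phase.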